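`CCOC(=O)[C:3]1=[C:5](OC)[C@@H:7]2CC[C@H:8]1[C:1]2=[O:9]>>CCOC(=O)[C:3]1=[CH:8]CC[CH:7]=[C:5]1OC.[C-:1]#[O+:9]`

`CC[C:3]1=[C:5](OC)[C@H:7]2CC[C@@H:8]1[C:1]2=[O:9]>>CC[C:3]1=[CH:8]CC[CH:7]=[C:5]1OC.[C-:1]#[O+:9]`

The two reactions shown share their class: either one, taken from left to right as drawn, is a cheletropic loss of carbon monoxide from a cyclic ketone to a diene.

The single change between the two structures is the group on C3: an ethoxycarbonyl group in the ethoxycarbonyl member, an ethyl group in the ethyl member. Each left-hand side is one molecule, a bicyclic ketone: a six-membered carbon ring, with a methoxy group on one of its alkene carbons, spanned by a carbonyl bridge. Each right-hand side holds two molecules: a ring diene, which carries the methoxy group and the changed group, and carbon monoxide. The bond changes are the same in both members. C7-C1 and C8-C1 break, so the bridge is gone, and C1 with O9 stands apart as carbon monoxide; C1-O9, a double bond on the left-hand side, is drawn as a triple bond on the right-hand side. C5-C3 drops to a single bond. C3-C8 rises to a double bond, and C7-C5 rises to a double bond. On the left-hand side the changed group stands on C3, an atom whose own bonds change, next to C5 and C8 and two bonds from C1. On the right-hand side it stands on C3 as well, an inner carbon of the diene, between C8 and C5.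

A difference of 1.0 kcal/mol or less is too close to call; above that, the lower reaction energy is the more negative or less positive one; only the level changes; the reaction energies stay electronic and in the gas phase; either member's reaction energy is a difference between the separate, relaxed molecules of the two sides: right-hand side less left-hand side; structures are not part of the comparison: reactants and products are those optimised at B3LYP-D3(BJ)/def2-SVP for both levels.

The reaction energies at M06-2X/def2-TZVP are 7.5 kcal/mol (the ethoxycarbonyl member) and 2.0 kcal/mol (the ethyl member); the ethyl member's reaction energy is the lower of the two, by 5.5 kcal/mol.

At ωB97M-V/def2-TZVP, 9.9 kcal/mol is computed as the reaction energy of the ethoxycarbonyl member, 4.5 kcal/mol as that of the ethyl member: a difference of 5.4 kcal/mol, and the ethyl member lies lower.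

The difference, the ethyl member's reaction energy less the ethoxycarbonyl member's, is itself a reaction energy: that of a formal exchange, the ethyl member's reaction run forwards and the ethoxycarbonyl member's run backwards.

From M06-2X/def2-TZVP to ωB97M-V/def2-TZVP, +2.4 kcal/mol is the shift of the ethoxycarbonyl member's reaction energy and +2.5 kcal/mol that of the ethyl member's; with its sign, the difference is -5.5 kcal/mol before and -5.4 kcal/mol after the change, 0.1 kcal/mol apart.

For 320 pairs from 264 reactions of the class, by size, reaction energies shift by 1.8 kcal/mol in the median and differences change by 0.3 kcal/mol; eight in ten differences change by no more than 0.5 kcal/mol; ranking is possible at M06-2X/def2-TZVP for 173 pairs: at ωB97M-V/def2-TZVP the ranking comes out the same in 154, opposite in none, too close to call in 19; this pair was itself counted.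

In the case of one more pair from this class, carry the difference at M06-2X/def2-TZVP over unchanged; eight times out of ten the difference at ωB97M-V/def2-TZVP lies within 0.5 kcal/mol of that; in 154 of the 173 ranked pairs the lower member stays the same; the 0.3 kcal/mol of a difference compares with 1.8 kcal/mol for a reaction energy on its own: at least double; what is measured is the change of level, not the error of either level.

For this pair the rule is off by 0.1 kcal/mol, a miss within the 0.5 kcal/mol that covers eight pairs in ten; the ethyl member stays the lower member, at M06-2X/def2-TZVP and at ωB97M-V/def2-TZVP.

How often such an estimate holds was counted on some computed cases of the class; for further cases it may hold less often.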